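Reading `O=[C:5]1[CH2:7][C:9](c2cccc(Cl)c2)=[C:8](C(F)(F)F)[CH2:2][O:3]1` for what sits on or next to the reacting atoms: C8 bears the trifluoromethyl group, C9 bears a chlorophenyl ring with its chlorine meta to the point of attachment, and C8 and C9 share the ring's one carbon-carbon double bond. The step as drawn: `O=[C:5]1[CH2:7][C:9](c2cccc(Cl)c2)=[C:8](C(F)(F)F)[CH2:2][O:3]1>>O=[C:5]=[O:3].FC(F)(F)[C:8]([C:9](c1cccc(Cl)c1)=[CH2:7])=[CH2:2]`. As drawn, from left to right, this step is a retro-hetero-Diels-Alder loss of carbon dioxide from a 3,6-dihydro-2-pyranone to a diene.

The reactant is a six-membered ring made of C5, C7, C9, C8, C2 and O3. C5 is the carbonyl carbon, double-bonded to an oxygen outside the ring and single-bonded to O3 and C7. C7 and C2 are methylene carbons, each with two hydrogens and no other group: C7 stands between C5 and C9, and C2 between C8 and O3.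

The product side has two molecules. One is carbon dioxide, `O=[C:5]=[O:3]`, built from C5, O3 and the carbonyl oxygen. The other is the diene `[CH2:7]=[C:9]([C:8](=[CH2:2])C(F)(F)F)c1cccc(Cl)c1`, an open chain of four carbons running C7, C9, C8, C2, with methylene ends at C7 and C2.

Two bonds break: the carbon-carbon bond C7-C5 and the carbon-oxygen bond C2-O3. O3 has two carbon neighbours in the reactant and only C5 in carbon dioxide. C5 has three neighbours in the reactant and only the two oxygens in carbon dioxide. O3-C5 rises to a double bond. C7-C9 rises to a double bond, and so does C8-C2. C9-C8 drops to a single bond.

Both levels are run on one set of geometries, from B3LYP-D3(BJ)/def2-SVP; by reaction energy is meant the difference between the separate, relaxed molecules of the two sides; the comparison is of electronic energies in the gas phase. This step's reaction energy is -1.4 kcal/mol at B3LYP/def2-SVP and 2.9 kcal/mol at B3LYP-D3(BJ)/def2-SVP: a shift of +4.3 kcal/mol; the reaction energy's sign turns between the two levels. Over 492 counted steps of this class, shifts run from +3.6 kcal/mol to +5.9 kcal/mol in eight cases of ten, with a median of +4.3 kcal/mol; this step is among those counted and lies inside that span. On a further step of the class, add 4.3 kcal/mol to its reaction energy at B3LYP/def2-SVP to estimate the one at B3LYP-D3(BJ)/def2-SVP, usually to within 1.6 kcal/mol, that span's farthest reach from its median; what the margin covers is the shift's spread among the counted steps, not the error of either level. On this step -1.4 kcal/mol plus 4.3 kcal/mol gives 2.9 kcal/mol, which is the value computed at B3LYP-D3(BJ)/def2-SVP to the tenth.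

How often such an estimate holds was counted on some computed cases of the class; for further cases it may hold less often.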